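On seeing the two structures, the forecaster reasoned that the two ketenes would play complementary roles. As drawn, from left to right, this step is a [2+2] cycloaddition of two ketenes to a 4-alkylidene beta-lactone (the diketene type). Partner A is `C[C:7](C)=[C:4]=O`, which bears C4 and C7, and partner B is `CSC=[C:3]=[O:9]`, which bears C3 and O9. Partner A carries two methyl groups on C7, and C4 is its central carbon. Partner B carries a methylthio group on the carbon next to C3, and O9 is bonded to C3. Two new bonds have to form, C7-C3 and C4-O9. The product as drawn holds a four-membered ring with an exocyclic carbon-carbon double bond that bears the methylthio group.

The forecaster reasoned that the two alkyl groups on C7 would make that carbon nucleophilic. It expected the sulfur of partner B to leave C3 as the most electrophilic site. The forecaster pictured C7 attacking C3 and O9 then closing onto C4. It expected the carbon-carbon bond to be well on its way at the transition state and the carbon-oxygen bond to be still long. The forecaster reasoned that the entropy of bringing two molecules together would weigh on the free-energy barrier. The forecaster judged that the transition state would be central overall because one bond would be largely formed and the other barely begun.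

So far there are only drawings. What has to be known now? The height of the climb, the two distances and the look of the transition state. Is there a single saddle point between the two sides? The optimised transition state has a single imaginary frequency of 241i cm-1, and the path has a single stage.

Before any height can mean anything, the terms must be fixed, and here the level is M06-2X/def2-TZVP//B3LYP-D3(BJ)/def2-SVP in the gas phase and the energies are given in free energy (low modes after Grimme, 1 M), unless something else is named; a barrier is counted from the separated molecules. How much climb is there in electronic energy? The calculation gives a barrier of 13.2 kcal/mol in electronic energy above the separated molecules at B3LYP-D3(BJ)/def2-SVP in the gas phase. In free energy the climb comes out as a barrier of 30.1 kcal/mol in free energy (low modes after Grimme, 1 M) above the separated molecules at M06-2X/def2-TZVP//B3LYP-D3(BJ)/def2-SVP in the gas phase. The blind forecast of 27.0 kcal/mol for the barrier in free energy (low modes after Grimme, 1 M) above the separated molecules at M06-2X/def2-TZVP//B3LYP-D3(BJ)/def2-SVP in the gas phase came out 3.1 kcal/mol too low.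

What does it cost to bend the partners into that geometry? The electronic distortion energy of partner B at B3LYP-D3(BJ)/def2-SVP in the gas phase, 34.1 kcal/mol, is larger than that of partner A, 17.9 kcal/mol. Set against this is an electronic interaction energy of -38.7 kcal/mol between the two distorted partners at the transition state at B3LYP-D3(BJ)/def2-SVP in the gas phase. And where does the step end? Next comes a -14.6 kcal/mol reaction energy in free energy (low modes after Grimme, 1 M) between the separate, relaxed molecules of the two sides at M06-2X/def2-TZVP//B3LYP-D3(BJ)/def2-SVP in the gas phase.

Now the distances, one bond at a time. The calculation sets a C7-C3 distance of 1.52 Å at the product end of the path beside a C7-C3 distance of 1.63 Å at the transition state. The forecast of 2.05 Å for C7-C3 came out 0.42 Å too long. For the carbon-oxygen bond the same pair of points gives a C4-O9 distance of 1.39 Å at the product end of the path and a C4-O9 distance of 2.44 Å at the transition state. The forecast of 2.55 Å for C4-O9 came out 0.11 Å too long, which counts as a hit.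

Which orbital pair lies closer in energy? The gap from the HOMO of partner B to the LUMO of partner A at B3LYP-D3(BJ)/def2-SVP, 5.6 eV, is larger than the gap from the HOMO of partner A to the LUMO of partner B at B3LYP-D3(BJ)/def2-SVP, 4.5 eV. To follow charge and bonding along the way, one more convention is needed: the bond orders are of Wiberg's kind, in the IAO basis and the charges are IAO charges, at B3LYP-D3(BJ)/def2-SVP. Which way does charge travel? Partner A has given up 0.48 e of charge at the transition state, and partner B has taken up 0.48 e of charge at the transition state.

How far has each bond travelled? The new links carry a bond order of 0.75 for C7-C3 at the transition state and a bond order of 0.13 for C4-O9. C7-C3 has covered 77% of the way to its product bond order, and C4-O9 has covered 12% of the way to its product bond order. The two forming bonds have made 45% of their change in bond order on average. The calculation also reports a synchronicity of 0.28 at the transition state. What, then, is the look of the transition state overall? The blind forecast that the transition state would be central holds: the transition state is central.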